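What could the forecaster see, and what stayed hidden from it? It had the two structures, the bonds that change, the level and the medium. It had no number of the calculation: no energy, no length, no charge. The reaction as drawn is `C[S:1]Cc1ccoc1.[CH3:5][Br:3]>>C[S@+:1](Cc1ccoc1)[CH3:5].[Br-:3]`.

The step drawn here, read from left to right, is a bimolecular alkylation of a sulfide by an alkyl halide to a sulfonium salt.

Partner A is `C[S:1]Cc1ccoc1`, which bears S1, and partner B is `[CH3:5][Br:3]`, which bears Br3 and C5. In the drawing S1 carries a methyl group and a methylene group, and that methylene group links it to a furan ring. C5 is a methyl carbon joined to Br3. S1-C5 forms and C5-Br3 breaks, which leaves a sulfonium cation beside a bromide anion.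

How high should the barrier be? The forecaster reasoned that the step would create charge from neutral partners, and that the polar medium should therefore ease the climb. It thought that soft, polarizable sulfur would suit a methyl carbon carrying a good leaving group. The furan ring was expected to act on the sulfur only weakly through induction, since the methylene group stands between them. The forecaster judged that the small methyl group on sulfur would leave the approach open, and that the furan-bearing group could rotate away. The forecaster inferred its figure for the barrier from these points.

What should the transition state look like? The forecaster pictured sulfur and bromine on opposite sides of a roughly planar methyl carbon. It guessed a stretched length for each of the two changing bonds. The forecaster assumed that both bonds would be formed and broken to a comparable degree. It concluded that the transition state would be central.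

Now the calculation, and first its terms. Barriers are counted from the complex of the two partners; unless something else is named they are given in electronic energy with zero-point energy, in a conductor-like polarizable continuum model of acetonitrile, at ωB97X-D/def2-TZVP//B3LYP-D3(BJ)/ma-def2-SVP (with p functions on hydrogen); the geometries were optimised in that medium too.

Which way do the frontier orbitals point? Partner A has the HOMO of partner A at -6.3 eV at B3LYP-D3(BJ)/ma-def2-SVP (with p functions on hydrogen), along with the LUMO of partner A at -0.3 eV at B3LYP-D3(BJ)/ma-def2-SVP (with p functions on hydrogen). Partner B has the HOMO of partner B at -7.8 eV at B3LYP-D3(BJ)/ma-def2-SVP (with p functions on hydrogen), along with the LUMO of partner B at -0.6 eV at B3LYP-D3(BJ)/ma-def2-SVP (with p functions on hydrogen). The gap from the HOMO of partner B to the LUMO of partner A at B3LYP-D3(BJ)/ma-def2-SVP (with p functions on hydrogen), 7.6 eV, is larger than the gap from the HOMO of partner A to the LUMO of partner B at B3LYP-D3(BJ)/ma-def2-SVP (with p functions on hydrogen), 5.7 eV.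

What does it cost to bring the partners into shape for the crossing? The electronic distortion energy of partner B at B3LYP-D3(BJ)/ma-def2-SVP (with p functions on hydrogen) in a conductor-like polarizable continuum model of acetonitrile, 21.0 kcal/mol, is larger than that of partner A, 0.4 kcal/mol. Against this cost stands an electronic interaction energy of -11.3 kcal/mol between the two distorted partners at the transition state at B3LYP-D3(BJ)/ma-def2-SVP (with p functions on hydrogen) in a conductor-like polarizable continuum model of acetonitrile. The 0.4 kcal/mol of electronic energy to distort partner A, the 21.0 kcal/mol of electronic energy to distort partner B and the electronic interaction energy of -11.3 kcal/mol between them add up to the barrier of 10.1 kcal/mol in electronic energy above the separated molecules at B3LYP-D3(BJ)/ma-def2-SVP (with p functions on hydrogen) in a conductor-like polarizable continuum model of acetonitrile.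

How high is the climb, then, on the terms set out above? The calculation arrives at a barrier of 20.2 kcal/mol in electronic energy with zero-point energy above the complex of the two partners at ωB97X-D/def2-TZVP//B3LYP-D3(BJ)/ma-def2-SVP (with p functions on hydrogen) in a conductor-like polarizable continuum model of acetonitrile. The blind forecast of 23.0 kcal/mol for the barrier in electronic energy with zero-point energy above the complex of the two partners at ωB97X-D/def2-TZVP//B3LYP-D3(BJ)/ma-def2-SVP (with p functions on hydrogen) in a conductor-like polarizable continuum model of acetonitrile came out 2.8 kcal/mol too high. For the step as a whole there is a -9.9 kcal/mol reaction energy in electronic energy with zero-point energy between the minima at the two ends of the path at ωB97X-D/def2-TZVP//B3LYP-D3(BJ)/ma-def2-SVP (with p functions on hydrogen) in a conductor-like polarizable continuum model of acetonitrile.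

What happens to the two bonds on the way? The path has a single stage. The new bond ends with an S1-C5 distance of 1.81 Å at the product end of the path. On the way there the optimised structure has an S1-C5 distance of 2.44 Å at the transition state. The forecast of 2.32 Å for S1-C5 came out 0.12 Å too short, which counts as a hit. The breaking bond sets out with a C5-Br3 distance of 1.97 Å at the reactant end of the path. The optimised structure then has a C5-Br3 distance of 2.45 Å at the transition state. The forecast of 2.42 Å for C5-Br3 came out 0.03 Å too short, which counts as a hit.

Where does the charge go? The charges are IAO charges and the bond orders are of Wiberg's kind, in the IAO basis, at B3LYP-D3(BJ)/ma-def2-SVP (with p functions on hydrogen). The sulfur atom carries 0.03 e on S1 at the reactant end of the path, and then 0.28 e on S1 at the transition state. The bromine atom carries -0.11 e on Br3 at the reactant end of the path, and then -0.60 e on Br3 at the transition state. The methyl carbon carries -0.41 e on C5 at the reactant end of the path, and then -0.31 e on C5 at the transition state. Counted by partner, partner A has given up 0.34 e of charge at the transition state, and partner B has taken up 0.34 e of charge at the transition state.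

How far have the bonds come? The bond orders give a bond order of 0.41 for S1-C5 at the transition state and a bond order of 0.50 for C5-Br3. S1-C5 has covered 41% of the way to its product bond order, and C5-Br3 has covered 50% of the way to its product bond order. On average the two forming and breaking bonds stand at 45% of their change in bond order.

As for the look of the transition state, the blind forecast that the transition state would be central holds: this is a central transition state.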